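`[NH:8]=[CH2:3].NN[NH:1][C:4](N)=O`

At the saddle point the reacting atoms N1, C3, N8 and C4 form a ring of four atoms. The two molecules that enter it are the imine `[NH:8]=[CH2:3]` and the urea derivative `NN[NH:1][C:4](N)=O`. In the imine, C3 and N8 are joined by a double bond. In the second molecule, N1 carries a chain of two further nitrogen atoms and is bonded to the carbonyl carbon C4, which also bears an amino group. The product `NN[NH:1][CH2:3][NH:8][C:4](N)=O` has the C3-N8 unit inserted between N1 and C4. Reading the structures forward, C3-N1 forms, N8-C4 forms, and N1-C4 breaks, while C3-N8 drops to a single bond. All four changes belong to the same step, `[NH:8]=[CH2:3].NN[NH:1][C:4](N)=O>>NN[NH:1][CH2:3][NH:8][C:4](N)=O`.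

The saddle point and the minima on both sides were optimised at B3LYP-D3(BJ)/def2-SVP in the gas phase; the two remaining levels are single points on those structures. How high is the barrier of this insertion, and how does the number differ from level to level? What part does the dispersion term play? A convention comes before any energy: barriers are counted from the separated molecules; unless something else is named they are given in electronic energy, in the gas phase, at B3LYP-D3(BJ)/def2-SVP.

The shifts are taken up ahead of the barriers themselves. With the dispersion term as the one point of difference, at B3LYP-D3(BJ)/def2-SVP, in electronic energy, the D3(BJ) dispersion term lowers the barrier, counted from the separated molecules, by 5.6 kcal/mol. With both the functional and the basis set exchanged, in electronic energy in the gas phase, the change from B3LYP-D3(BJ)/def2-SVP to ωB97M-V/def2-TZVP//B3LYP-D3(BJ)/def2-SVP raises the barrier, counted from the separated molecules, by 3.9 kcal/mol.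

The barriers themselves then stand side by side: keeping the structures of the saddle point and of the minima on both sides as B3LYP-D3(BJ)/def2-SVP gave them, the barrier in electronic energy above the separated molecules in the gas phase is 37.0 kcal/mol at B3LYP-D3(BJ)/def2-SVP, 42.6 kcal/mol at B3LYP/def2-SVP and 40.9 kcal/mol at ωB97M-V/def2-TZVP.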